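A: Start with the drawing: `C[C:3]([C-:2](C#N)[N+:4](c1ccncc1)=[CH2:7])=[O:5]>>C[C:3]1=[C:2](C#N)[N:4](c2ccncc2)[CH2:7][O:5]1`. C2 carries the formal negative charge and a cyano group, and it stands between N4 and the carbonyl carbon C3. C3 carries a methyl group and the oxygen O5. N4 carries the formal positive charge and a pyridine ring, and C7 is a methylene end, double-bonded to N4.

B: Which bonds have to change?

A: C7-O5 forms. C2-C3 rises to a double bond, while C3-O5 and N4-C7 each drop to a single bond. The product as drawn holds a five-membered ring of O5, C3, C2, N4 and C7. The step drawn here, read from left to right, is a ring closure of an acyl azomethine ylide to a 4-oxazoline.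

B: Where was the geometry found?

A: The saddle point and the minima on both sides were optimised at B3LYP-D3(BJ)/def2-SVP. Every other level is a single point on those geometries.

B: Then two questions are open. How high is the barrier at each level, and how far does each number lie from the one at the geometry's own level?

A: Here the level is B3LYP-D3(BJ)/def2-SVP in the gas phase, energies are told in electronic energy and a barrier is measured from the minimum at the reactant end of the path, save where something else is named. The calculation gives a 5.1 kcal/mol barrier in electronic energy above the minimum at the reactant end of the path at B3LYP-D3(BJ)/def2-SVP in the gas phase. For the whole step it gives a reaction energy of -12.1 kcal/mol in electronic energy between the minima at the two ends of the path at B3LYP-D3(BJ)/def2-SVP in the gas phase.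

B: Take B3LYP-D3(BJ)/def2-TZVP next. What does it give?

A: On those geometries it has a 4.9 kcal/mol barrier in electronic energy above the minimum at the reactant end of the path at B3LYP-D3(BJ)/def2-TZVP//B3LYP-D3(BJ)/def2-SVP in the gas phase. Beside it stands a reaction energy of -9.9 kcal/mol in electronic energy between the minima at the two ends of the path at B3LYP-D3(BJ)/def2-TZVP//B3LYP-D3(BJ)/def2-SVP in the gas phase. With B3LYP-D3(BJ)/def2-SVP as the reference, B3LYP-D3(BJ)/def2-TZVP//B3LYP-D3(BJ)/def2-SVP moves the barrier, counted from the minimum at the reactant end of the path, by no more than 0.2 kcal/mol, in electronic energy in the gas phase: the two values count as about the same.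

B: And B3LYP/6-31G(d)?

A: That calculation returns a 4.3 kcal/mol barrier in electronic energy above the minimum at the reactant end of the path at B3LYP/6-31G(d)//B3LYP-D3(BJ)/def2-SVP in the gas phase. The step itself comes out as a reaction energy of -12.9 kcal/mol in electronic energy between the minima at the two ends of the path at B3LYP/6-31G(d)//B3LYP-D3(BJ)/def2-SVP in the gas phase. With B3LYP-D3(BJ)/def2-SVP as the reference, B3LYP/6-31G(d)//B3LYP-D3(BJ)/def2-SVP moves the barrier, counted from the minimum at the reactant end of the path, by no more than 0.8 kcal/mol, in electronic energy in the gas phase: the two values count as about the same.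

B: Now another name, M06-2X/6-31G(d). What stands there?

A: On the same geometries we find a 5.8 kcal/mol barrier in electronic energy above the minimum at the reactant end of the path at M06-2X/6-31G(d)//B3LYP-D3(BJ)/def2-SVP in the gas phase. Its partner is a reaction energy of -16.6 kcal/mol in electronic energy between the minima at the two ends of the path at M06-2X/6-31G(d)//B3LYP-D3(BJ)/def2-SVP in the gas phase. With B3LYP-D3(BJ)/def2-SVP as the reference, M06-2X/6-31G(d)//B3LYP-D3(BJ)/def2-SVP moves the barrier, counted from the minimum at the reactant end of the path, by no more than 0.7 kcal/mol, in electronic energy in the gas phase: the two values count as about the same.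

B: What about M06-2X/def2-TZVP?

A: There we have a 6.0 kcal/mol barrier in electronic energy above the minimum at the reactant end of the path at M06-2X/def2-TZVP//B3LYP-D3(BJ)/def2-SVP in the gas phase. For the step the figure is a reaction energy of -15.6 kcal/mol in electronic energy between the minima at the two ends of the path at M06-2X/def2-TZVP//B3LYP-D3(BJ)/def2-SVP in the gas phase. With B3LYP-D3(BJ)/def2-SVP as the reference, M06-2X/def2-TZVP//B3LYP-D3(BJ)/def2-SVP moves the barrier, counted from the minimum at the reactant end of the path, by no more than 0.9 kcal/mol, in electronic energy in the gas phase: the two values count as about the same.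

B: That leaves PBE0-D3(BJ)/def2-SVP. What does it give?

A: On the same geometries it has a 4.0 kcal/mol barrier in electronic energy above the minimum at the reactant end of the path at PBE0-D3(BJ)/def2-SVP//B3LYP-D3(BJ)/def2-SVP in the gas phase. The step stands at a reaction energy of -17.0 kcal/mol in electronic energy between the minima at the two ends of the path at PBE0-D3(BJ)/def2-SVP//B3LYP-D3(BJ)/def2-SVP in the gas phase. With B3LYP-D3(BJ)/def2-SVP as the reference, PBE0-D3(BJ)/def2-SVP//B3LYP-D3(BJ)/def2-SVP gives a barrier, counted from the minimum at the reactant end of the path, that is 1.1 kcal/mol lower, in electronic energy in the gas phase.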